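I read the drawing: `n1onc(c1[O-:2])C(=O)Nc1ccc(cc1)-c1ccccc1.[Br:4][CH2:3]C=C>>n1onc([O:2][CH2:3]C=C)c1C(=O)Nc1ccc(-c2ccccc2)cc1.[Br-:4]`. O2 carries the negative charge. It sits on a carbon of a five-membered ring made of two carbons, two nitrogens and one oxygen. The other ring carbon bears the amide group, and the amide nitrogen bears the biphenyl group. C3 is a methylene carbon. It holds Br4 on one side and the vinyl group on the other. The step is a substitution of halide by an aryloxide. Two bonds are at stake. O2-C3 forms. C3-Br4 breaks.

Now I ask what I mean by the barrier. How high is the saddle point? Which kind of energy do I quote? Which zero do I count from?

I fix the convention now: numbers mean gas-phase electronic energy, measured from the separate molecules, if nothing else is said. Both energies and geometries were produced by OrbMol v2, a neural network potential. I commit to a barrier that comes to 7.8 kcal/mol in electronic energy above the separate molecules as my base number. The barrier comes from one starting conformer.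

Next I change the kind of energy, and free energy is my next stop. Low modes after Grimme means that each vibration's entropy lies between that of a harmonic oscillator and that of a free rotor, the softer the vibration the closer to the rotor, while zero-point energy and enthalpy stay harmonic. The barrier measured from the isolated molecules goes up by 13.3 kcal/mol once free energy (Grimme's treatment of low modes, 1 atm and 298 K) replaces electronic energy. I write down the result: a barrier that comes to 21.1 kcal/mol in free energy above the isolated molecules.

Now the zero. Two partners offer two choices: the molecules apart, or the pair held together in one minimum. The electronic barrier is 10.8 kcal/mol higher from the partners' complex than from the isolated molecules. I note a barrier that comes to 18.6 kcal/mol in electronic energy above the two partners' complex. Beside it I set a barrier that comes to 19.2 kcal/mol in free energy above the complex of the two partners. The potential approximates ωB97M-V/def2-TZVPD.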